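Let us start with what the forecaster has in front of it: the structures, the bonds that change, the level, the medium and the question asked. It has no number from the calculation, so the height of the barrier and the lengths at the transition state are hidden from it. On the board stands the step as drawn: `CC[C:8](CC=O)([CH2:3]C)[S@:9](C)=[O:1]>>CC/[C:8](CC=O)=[CH:3]/C.C[S:9][OH:1]`.

As drawn, from left to right, this step is a sulfoxide syn elimination.

We read the left side together. C8 carries an ethyl group, the methylene carbon C3 with its methyl group and H3, a methylene leading to the aldehyde group, and S9. S9 carries a methyl group and O1. On the right, C3 and C8 are joined by a double bond, and the other molecule has S9 bonded to its methyl group and to O1, with the former H3 now on O1. So H3-O1 forms, H3-C3 breaks and C8-S9 breaks, in the same step, and C3-C8 rises to a double bond while S9-O1 drops to a single bond.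

Now we follow the forecaster's reasoning. The forecaster judged O1 to be a good internal acceptor, and it reasoned that O1 should act as the base that takes up H3. The forecaster reasoned that the shift of H3 would not be especially easy from a secondary carbon with no activating group. The forecaster expected the aldehyde group to have little electronic effect, and it judged the methyl group on S9 to be innocent. The forecaster expected the departure of S9 from the quaternary carbon C8 to bring the barrier under that of a simple secondary sulfoxide. These considerations should lead to a single figure for the barrier in free energy.

For the geometry, the forecaster expected a stretched carbon-hydrogen bond and a forming oxygen-hydrogen bond, each with its own guessed length. The forecaster pictured H3 roughly midway between its two partners, and it expected the carbon-sulfur bond to be well elongated. The trisubstituted alkene should pull the transition state somewhat toward the reactant, but the forecaster thought that a shift of this kind would stay fairly balanced. The forecaster concluded that the transition state would be central.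

Now we turn to the calculation. What follows is free energy (harmonic, 1 M) at ωB97M-V/def2-TZVP on geometries from B3LYP-D3(BJ)/def2-SVP in the gas phase, with each barrier counted from the reactant at its lowest located minimum, wherever nothing else is named.

Let us take the two ends of the reaction on the board. Between them the calculation places a 0.2 kcal/mol reaction energy between the separate, relaxed molecules of the two sides, in free energy (harmonic, 1 M) at ωB97M-V/def2-TZVP//B3LYP-D3(BJ)/def2-SVP in the gas phase.

How high is the pass between them? The computed answer is a barrier of 29.3 kcal/mol above the reactant at its lowest located minimum, in free energy (harmonic, 1 M) at ωB97M-V/def2-TZVP//B3LYP-D3(BJ)/def2-SVP in the gas phase. The blind forecast of 26.0 kcal/mol for the barrier in free energy (harmonic, 1 M) above the reactant at its lowest located minimum at ωB97M-V/def2-TZVP//B3LYP-D3(BJ)/def2-SVP in the gas phase was 3.3 kcal/mol too low.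

Next we look at the hydrogen in transit. We begin on the carbon side, with H3-C3 measuring 1.10 Å at the reactant end of the path. In the optimised saddle structure we read H3-C3 measuring 1.29 Å at the transition state. The forecast of 1.38 Å for H3-C3 was 0.09 Å too long, which counts as a hit.

We cross to the oxygen side of the hydrogen, where the finished molecule has H3-O1 measuring 0.98 Å at the product end of the path. Back at the saddle structure we have H3-O1 measuring 1.33 Å at the transition state. The forecast of 1.30 Å for H3-O1 was 0.03 Å too short, which counts as a hit.

The sulfur end needs its own line on the board. There we write C8-S9 measuring 1.91 Å at the reactant end of the path, and beside it C8-S9 measuring 2.55 Å at the transition state.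

Lengths alone leave open how far each bond has travelled, so we bring in electron counts. The bond orders are of Wiberg's kind, in the IAO basis and the charges are IAO charges, at B3LYP-D3(BJ)/def2-SVP.

At the saddle structure we note a bond order of 0.37 for H3-O1 at the transition state, a bond order of 0.52 for H3-C3 and a bond order of 0.34 for C8-S9. Beside these we write a bond order of 1.31 for C3-C8.

What about the charges on the sulfinyl pair? The reactant end of the path has S9 with a charge of 0.99 e at the reactant end of the path and O1 with a charge of -0.88 e. The transition state has S9 with a charge of 0.58 e at the transition state and O1 with a charge of -0.70 e.

Where, then, does the transition state stand along the path? Along the path the bonds change in one stage. H3-O1 stands at 46% of its change in bond order at the transition state, and H3-C3 stands at 46% of its change in bond order. C8-S9 stands at 57% of its change in bond order. The three forming and breaking bonds have made 49% of their change in bond order on average, and the calculation adds a synchronicity of 0.93 at the transition state. The blind forecast that the transition state would be central holds: the transition state is central.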